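`CC[N:9]=[N+:5]=[N-:8].COC[C:1]#[CH:2]`

Two bonds have to be made in every member of this series, N9-C1 and N8-C2, and neither exists in the starting molecules. For the ethyl member the change is drawn as `CC[N:9]=[N+:5]=[N-:8].COC[C:1]#[CH:2]>>CC[n:9]1[n:5][n:8][cH:2][c:1]1COC`. N9 and N8 are the two ends of a chain of three nitrogens with N5 in the middle, and C1 and C2 are the two carbons of a triple bond. No bond on the drawing breaks: N5-N8 and C1-C2 both stay in place, each between the same two atoms, and both end up inside the new ring. The ring of the product has five atoms: N9, N5, N8, C2 and C1. N9-C1 closes it on one side and N8-C2 closes it on the other. At the transition state of the ethyl, allyl and isopropyl members, the reacting atoms form a ring of five atoms.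

What stays the same from member to member? The alkyne does: `COC[C:1]#[CH:2]` appears in all seven. C2 carries a hydrogen and C1 carries a methoxymethyl side chain. In every product, then, that side chain stands on the ring carbon joined to N9, and the hydrogen stands on the ring carbon joined to N8.

What changes, and where does it sit? The one position that varies is the group on N9. That places the variation directly on an atom that takes up a new bond, while N8, the atom that takes up the other one, lies two bonds away along the chain, with N5 between them.

How do the seven groups sort as drawn? Four members join N9 to a saturated carbon. These are the ethyl member `CC[N:9]=[N+:5]=[N-:8]`, the methoxymethyl member `COC[N:9]=[N+:5]=[N-:8]`, the allyl member `C=CC[N:9]=[N+:5]=[N-:8]` and the isopropyl member `CC(C)[N:9]=[N+:5]=[N-:8]`. Within this group, the carbon on N9 carries one methyl group in the ethyl member and two in the isopropyl member. In the methoxymethyl member it carries an oxygen, and that member has the same group on N9 as on C1. In the allyl member it is joined to a carbon of a double bond. The other three members join N9 to a carbon of a benzene ring that bears fluorine. In the 3-fluorophenyl member `[N-:8]=[N+:5]=[N:9]c1cccc(F)c1`, one ring carbon lies between the carbon on N9 and the carbon with the fluorine. In the 4-fluorophenyl member `[N-:8]=[N+:5]=[N:9]c1ccc(F)cc1`, the fluorine stands at the ring position opposite the carbon on N9. In the pentafluorophenyl member `[N-]=[N+]=Nc1c(F)c(F)c(F)c(F)c1F`, all five remaining ring carbons carry a fluorine. Two things stand open: how high the barrier is for each member, and which other quantity changes along with it.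

How high, then, is the climb to the transition state? For the energies, what follows is electronic energy at ωB97M-V/def2-TZVP on geometries from B3LYP-D3(BJ)/def2-SVP in the gas phase, with each barrier counted from the separated molecules, wherever nothing else is named. In the calculation, the lowest barrier in electronic energy above the separated molecules at ωB97M-V/def2-TZVP//B3LYP-D3(BJ)/def2-SVP in the gas phase in the series is 13.9 kcal/mol, for the pentafluorophenyl member. At the other end of the computed values, the highest barrier in electronic energy above the separated molecules at ωB97M-V/def2-TZVP//B3LYP-D3(BJ)/def2-SVP in the gas phase in the series is 18.8 kcal/mol, for the 3-fluorophenyl member. The calculation spreads the seven members over a range of 4.9 kcal/mol between the lowest and the highest value of the barrier in electronic energy above the separated molecules at ωB97M-V/def2-TZVP//B3LYP-D3(BJ)/def2-SVP in the gas phase in the series. Among the members with a saturated carbon on N9, the barrier in electronic energy above the separated molecules at ωB97M-V/def2-TZVP//B3LYP-D3(BJ)/def2-SVP in the gas phase for the ethyl member, 16.9 kcal/mol, and that for the methoxymethyl member, 17.1 kcal/mol, are about the same. Also in that group the computed value is a 16.3 kcal/mol barrier in electronic energy above the separated molecules at ωB97M-V/def2-TZVP//B3LYP-D3(BJ)/def2-SVP in the gas phase for the allyl member. Its last member comes with a 17.1 kcal/mol barrier in electronic energy above the separated molecules at ωB97M-V/def2-TZVP//B3LYP-D3(BJ)/def2-SVP in the gas phase for the isopropyl member. Among the members with a fluorinated ring there remains a 17.4 kcal/mol barrier in electronic energy above the separated molecules at ωB97M-V/def2-TZVP//B3LYP-D3(BJ)/def2-SVP in the gas phase for the 4-fluorophenyl member.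

Which other quantity changes from member to member along with these values? Now the reaction energies. In the calculation, in rising order of the reaction energy in electronic energy between the separate, relaxed molecules of the two sides at ωB97M-V/def2-TZVP//B3LYP-D3(BJ)/def2-SVP in the gas phase: the allyl member, -77.9 kcal/mol, and the ethyl member, -77.7 kcal/mol, and the isopropyl member, -77.1 kcal/mol, and the methoxymethyl member, -77.0 kcal/mol, about the same; the 4-fluorophenyl member, -74.1 kcal/mol, and the pentafluorophenyl member, -73.7 kcal/mol, and the 3-fluorophenyl member, -73.2 kcal/mol, about the same. Does the reaction energy go along with the barrier here? Among the seven members, in five of the nine pairs that differ in both, the lower barrier in electronic energy above the separated molecules at ωB97M-V/def2-TZVP//B3LYP-D3(BJ)/def2-SVP in the gas phase goes with the lower reaction energy between the separate, relaxed molecules of the two sides, in the other four with the higher: the two do not go one way together; in three further pairs the barrier differs though the reaction energy does not. The next quantity is the N9-C1 distance at the transition state.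

In the optimised structures, in rising order of the length of N9-C1 at the transition state: the allyl member, 2.18 Å, and the methoxymethyl member, 2.19 Å, and the isopropyl member, 2.20 Å, and the ethyl member, 2.21 Å, about the same; the pentafluorophenyl member, 2.25 Å, and the 4-fluorophenyl member, 2.26 Å, and the 3-fluorophenyl member, 2.27 Å, about the same. Does that distance go along with the barrier? Among the seven members, in five of the nine pairs that differ in both, the lower barrier in electronic energy above the separated molecules at ωB97M-V/def2-TZVP//B3LYP-D3(BJ)/def2-SVP in the gas phase goes with the shorter N9-C1 distance at the transition state, in the other four with the longer: the two do not go one way together; in three further pairs the barrier differs though that distance does not. The other new bond, N8-C2, comes next.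

The optimised structures give N8-C2 measuring 2.19 Å at the transition state of the allyl member, N8-C2 measuring 2.15 Å at the transition state of the ethyl member and N8-C2 measuring 2.15 Å at the transition state of the methoxymethyl member. Beside these stand N8-C2 measuring 2.15 Å at the transition state of the isopropyl member, N8-C2 measuring 2.10 Å at the transition state of the 4-fluorophenyl member and N8-C2 measuring 2.11 Å at the transition state of the pentafluorophenyl member. The seventh value is N8-C2 measuring 2.07 Å at the transition state of the 3-fluorophenyl member. Does the N8-C2 distance go along with the barrier? Among the seven members, in six of the ten pairs that differ in both, the lower barrier in electronic energy above the separated molecules at ωB97M-V/def2-TZVP//B3LYP-D3(BJ)/def2-SVP in the gas phase goes with the longer N8-C2 distance at the transition state, in the other four with the shorter: the two do not go one way together; in two further pairs the barrier differs though that distance does not.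

By bond order is meant the Wiberg bond order in the IAO basis, by charge the IAO charge, at B3LYP-D3(BJ)/def2-SVP. Where on the path do these transition states stand, and how do the two new bonds compare within one member? In the calculation, the transition state is early in all seven members. For two of the members with a saturated carbon on N9, N8-C2 and N9-C1 are about equally far along at the transition state of the allyl member, and N8-C2 and N9-C1 are about equally far along at the transition state of the ethyl member. For the other two, N8-C2 and N9-C1 are about equally far along at the transition state of the methoxymethyl member, and at the transition state of the isopropyl member, N8-C2 and N9-C1 are about equally far along.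

One question remains: what charge does N8 carry, the chain end two bonds away from the group that varies? For two members with a saturated carbon on N9, the calculation has a charge of -0.17 e on N8 at the transition state of the ethyl member and a charge of -0.18 e on N8 at the transition state of the isopropyl member. The three fluorinated rings come with a charge of -0.14 e on N8 at the transition state of the 4-fluorophenyl member, a charge of -0.13 e on N8 at the transition state of the 3-fluorophenyl member and a charge of -0.12 e on N8 at the transition state of the pentafluorophenyl member.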